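`C[SiH:1](C)[CH2:4][C:9](c1ccc([N+](=O)[O-])cc1)=[O:3]`

Student: When the dimethylsilyl group in this ketone moves from carbon to oxygen, how high is the barrier, and where along the path does the transition state lie?

Tutor: Let us take it slowly and begin with what the drawing tells us. Si1 carries two methyl groups and a hydrogen, and its fourth bond goes to C4, a methylene carbon. C4 is joined to C9, the carbonyl carbon. C9 holds O3 by a double bond and also bears a benzene ring with a nitro group at the para position. The chain runs Si1, C4, C9, O3, so the silicon and the oxygen are separated by two carbons. Here is the whole step as drawn: `C[SiH:1](C)[CH2:4][C:9](c1ccc([N+](=O)[O-])cc1)=[O:3]>>C[SiH:1](C)[O:3][C:9](c1ccc([N+](=O)[O-])cc1)=[CH2:4]`.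

The step drawn here, read from left to right, is a 1,3-shift of a silyl group from carbon to oxygen.

Now compare the two sides atom by atom. Si1-O3 forms and Si1-C4 breaks. C4-C9 rises to a double bond, and C9-O3 drops to a single bond. On the right, Si1 keeps its two methyl groups and its hydrogen, and C4 is a terminal methylene. The ring and its nitro group stay as they were on the left.

Two conventions, then, for everything that comes. What follows is electronic energy at B3LYP-D3(BJ)/def2-SVP in the gas phase wherever nothing else is named, with each barrier counted from the minimum at the reactant end of the path. Also, by bond order is meant the Wiberg bond order in the IAO basis.

Keep your eye on two pairs of atoms as we go along the path from the reactant end: Si1 with O3, and Si1 with C4. 3% into the stretch of the path in which the bonds change, the electronic energy at B3LYP-D3(BJ)/def2-SVP in the gas phase stands at 14.7 kcal/mol above the minimum at the reactant end of the path; Si1-O3 is 2.46 Å long (bond order 0.08), Si1-C4 is 1.95 Å long (0.80).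

Where does the transition state lie? The transition state lies at 56% of the stretch of the path in which the bonds change.

How high is it? It comes with a 33.8 kcal/mol barrier in electronic energy above the minimum at the reactant end of the path at B3LYP-D3(BJ)/def2-SVP in the gas phase. Beside it stands a 30.3 kcal/mol barrier in electronic energy above the minimum at the reactant end of the path at ωB97M-V/def2-TZVP//B3LYP-D3(BJ)/def2-SVP in the gas phase.

What do Si1-O3 and Si1-C4 look like at the transition state itself? 56% into the stretch of the path in which the bonds change, the electronic energy at B3LYP-D3(BJ)/def2-SVP in the gas phase stands at 33.8 kcal/mol above the minimum at the reactant end of the path; Si1-O3 is 1.98 Å long (bond order 0.41), Si1-C4 is 2.29 Å long (0.37).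

How much of the change in bond order has happened at the transition state? The two forming and breaking bonds have made 54% of their change in bond order at the transition state, on average: by that measure (under 40% early, over 60% late) it is central; where it lies on the way, in per cent of the stretch, is another measure. Along the path the bonds change in one stage.

Now look at Si1-O3 and Si1-C4 once more, beyond the transition state: 75% into the stretch of the path in which the bonds change, the electronic energy at B3LYP-D3(BJ)/def2-SVP in the gas phase stands at 28.0 kcal/mol above the minimum at the reactant end of the path; Si1-O3 is 1.86 Å long (bond order 0.58), Si1-C4 is 2.50 Å long (0.14).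

At 75% of that stretch the path is not yet at its end: the energy there lies 34.9 kcal/mol above the minimum at the product end of the path. For the whole step the calculation gives a reaction energy in electronic energy between the minima at the two ends of the path at B3LYP-D3(BJ)/def2-SVP in the gas phase that comes to -6.9 kcal/mol.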